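In `C/[C:6](=[N:8]\C(F)(F)F)[O:9][c:4]1ccccc1>>C[C:6]([N:8](C(F)(F)F)[c:4]1ccccc1)=[O:9]` the bond C4-N8 forms. The bond C4-O9 breaks. As drawn, from left to right, this step is a Chapman rearrangement. The reactant is one neutral molecule with no formal charges. Its carbon C6 bears three substituents: a methyl group, the oxygen O9 and the nitrogen N8. C6 is joined to N8 by a double bond and to O9 by a single bond. Besides C6, N8 carries one substituent, a trifluoromethyl group, and it bears no hydrogen. O9 links C6 to C4, and C4 is a carbon of an unsubstituted phenyl ring; each of the other five ring carbons bears hydrogen. The phenyl ring is the group that changes its place: it leaves O9 and arrives at N8, attached through C4 in both structures. None of its ring bonds stands among the bonds that change, and no ring opens or closes in the drawn structures. The methyl group stays on C6, and the trifluoromethyl group stays on N8. No atom enters or leaves, so reactant and product are isomers. In the same step, O9-C6 rises to a double bond and C6-N8 drops to a single bond. The product is an amide: O9 now bears C6 alone, and N8 bears three carbons, namely C6, C4 and the carbon of the trifluoromethyl group. Electronic energies in the gas phase, barriers from the reactant at its lowest located minimum; both levels on geometries from B3LYP-D3(BJ)/def2-SVP. This step's barrier reads 45.6 kcal/mol at B3LYP-D3(BJ)/def2-SVP and 47.1 kcal/mol at ωB97M-V/def2-TZVP, a move by +1.5 kcal/mol. That move has a median of +0.3 kcal/mol in its class (102 steps computed alike) and runs from -0.8 kcal/mol to +1.2 kcal/mol in eight of ten: this step lies over the upper end of that span. A small median move, +0.3 kcal/mol: on a next step of this class computed alike allow for 1.1 kcal/mol around the barrier at B3LYP-D3(BJ)/def2-SVP with the median added: so near the sum came to the barrier at ωB97M-V/def2-TZVP in eight of ten or more of these steps. For this step the sum did not come within the allowance: 45.9 kcal/mol, 1.2 kcal/mol from its barrier at ωB97M-V/def2-TZVP.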